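`C[C@H:5]1[O:2][C:8](=O)[C:4]1(O)O`

Two hydroxyl groups sit on C4 of `C[C@H:5]1[O:2][C:8](=O)[C:4]1(O)O`, a methyl group and one hydrogen on C5, and a carbonyl oxygen on C8; the step as drawn is `C[C@H:5]1[O:2][C:8](=O)[C:4]1(O)O>>C[CH:5]=[C:4](O)O.O=[C:8]=[O:2]`. A carbon-carbon bond breaks, a carbon-oxygen bond breaks, a carbon-carbon single bond becomes a double bond and a carbon-oxygen single bond becomes a double bond: this pattern the step shares with the other members of its class, steps that start from one molecule, all from two public data sets, all recomputed alike. The class takes in which changing bonds share an atom and leaves out all else in a structure; in size the members go up to 9 non-hydrogen atoms. The reactant is a beta-lactone: C4, C5, O2 and C8 make up a four-membered ring, with C8 as the carbonyl carbon bonded to the ring oxygen O2 and to C4. C5 is the one stereocentre of the reactant. Two opposite bonds of the ring are lost: C4-C8 breaks and C5-O2 breaks. The two remaining ring bonds are C4-C5 and C8-O2, and each rises to a double bond. At the saddle point the reacting atoms C4, C5, O2 and C8 form a ring of four atoms. New in `C[CH:5]=[C:4](O)O` is the double bond between C4 and C5: C4 now bears both hydroxyl groups, and C5, now an alkene carbon and no stereocentre, bears the methyl group and one hydrogen. The other product, `O=[C:8]=[O:2]`, is carbon dioxide, in which C8 bears two doubly bonded oxygen atoms, O2 among them. Electronic energies in the gas phase, barriers from the minimum at the reactant end of the path; both levels on geometries from B3LYP-D3(BJ)/def2-SVP. 43.9 kcal/mol at M06-2X/def2-TZVP, 42.8 kcal/mol at ωB97M-V/def2-TZVP: this step's barrier moves by -1.1 kcal/mol between the two. In its class, 99 steps computed alike, the same change comes to -0.9 kcal/mol in the median and to between -1.5 kcal/mol and +0.7 kcal/mol in eight of ten: this step lies inside that span. Between M06-2X/def2-TZVP and ωB97M-V/def2-TZVP the class moves by -0.9 kcal/mol in the median, less than the scatter around it: what counts on a next step of this class computed alike is the allowance, 1.6 kcal/mol around the barrier at M06-2X/def2-TZVP with the median added: it held in eight of ten or more of these steps. On this step itself the barrier at M06-2X/def2-TZVP lies 1.1 kcal/mol from the one at ωB97M-V/def2-TZVP; the median added brings it to 43.0 kcal/mol, 0.2 kcal/mol away: within the allowance. This step is itself among the 99 steps counted.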